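Here is the reaction `c1ccc([C:4]#[N+:5][S-:6])cc1.CCC[CH:7]=[CH2:1]>>CCC[C@H:7]1[C:4](c2ccccc2)=[N:5][S:6][CH2:1]1`: how high is its barrier, and what does its transition state look like?

From the structures alone, the forecaster thought of a linear dipole with the carbon C4 and the sulfur S6 as its ends, and it reasoned that this dipole would add across the double bond of the terminal alkene.

As drawn, from left to right, this step is a 1,3-dipolar cycloaddition of a nitrile sulfide to an alkene.

Partner A is `[S-:6][N+:5]#[C:4]c1ccccc1`, which bears C4, N5 and S6, and partner B is `[CH2:1]=[CH:7]CCC`, which bears C1 and C7.

Let us read the drawing together before any number comes in. The phenyl group sits on C4, the propyl group sits on C7, and C1 is the methylene end of the alkene. Two bonds form, C4-C7 and S6-C1. C7-C1 drops to a single bond, and C4-N5, drawn triple on the left, is drawn double on the right. The product is a five-membered ring that holds one sulfur and one nitrogen.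

Now follow the forecast, one question at a time. The forecaster reasoned that the phenyl group on C4 would keep the carbon end electrophilic and tightly bound, so the C4-C7 contact should be the shorter of the two. It also expected the propyl group on C7 to keep that contact from being pulled in too far. The forecaster reasoned that soft, diffuse sulfur with its long covalent radius would stay loose at the saddle point, well above its final length.

The forecaster judged that the change of bonds would be strongly exothermic, so the transition state should lie early along the path. For the height of the climb, the forecaster reasoned that a reactive dipole would be meeting an unactivated alkene. It expected the free-energy climb from the loose complex to include the entropic cost of ordering the two partners. That climb should also be raised a little by the alkyl group on C7.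

With that in mind, let us open the calculation and begin with the geometry. The optimised saddle point has a C4-C7 distance of 2.27 Å at the transition state. The forecast of 2.25 Å for C4-C7 is 0.02 Å shorter than the calculated value and counts as a hit. Beside that stands a C4-C7 distance of 1.53 Å at the product end of the path.

Turn now to the sulfur end of the dipole. Here the saddle point has an S6-C1 distance of 2.72 Å at the transition state. The forecast of 2.60 Å for S6-C1 is 0.12 Å shorter than the calculated value and counts as a hit. The closed ring has an S6-C1 distance of 1.85 Å at the product end of the path.

Distances are one way to look at a saddle point, and bonding is another. Throughout this part of the answer, bond orders are Wiberg bond orders in the IAO basis and charges are IAO charges, at B3LYP-D3(BJ)/def2-SVP. For the two new bonds, the bond order of C4-C7 at the transition state, 0.28, and that of S6-C1, 0.27, are about the same. The two bonds already present in the partners show C4-N5 with a bond order of 2.11 at the transition state and C7-C1 with a bond order of 1.65.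

How do those orders look on the scale of the whole change? C4-C7 has covered 29% of the way to its product bond order, and S6-C1 has covered 27% of the way to its product bond order. On average the two forming bonds stand at 28% of their change in bond order, and the calculation has a synchronicity of 0.97 at the transition state. The blind forecast that the transition state would be early holds: the saddle point is early. Along the path the bonds change in one stage.

You may also like to see the charges on the two ends that meet. In the reactant, the sulfur carries a charge of -0.10 e on S6 at the reactant end of the path, and the saddle point has a charge of 0.04 e on S6 at the transition state. The methylene end of the alkene starts with a charge of -0.30 e on C1 at the reactant end of the path and shows a charge of -0.28 e on C1 at the transition state at the saddle point.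

That leaves the energies, which were your first question. For what remains, the setting, unless another is named: free energy (harmonic, 1 atm), ωB97M-V/def2-TZVP//B3LYP-D3(BJ)/def2-SVP, the gas phase, with a barrier measured from the complex of the two partners.

Start with what it costs to bring each partner into its shape at the saddle point. The electronic distortion energy of partner A at B3LYP-D3(BJ)/def2-SVP in the gas phase, 15.5 kcal/mol, is larger than that of partner B, 5.5 kcal/mol. The 15.5 kcal/mol of electronic energy to distort partner A, the 5.5 kcal/mol of electronic energy to distort partner B and the electronic interaction energy of -15.3 kcal/mol between them add up to the barrier of 5.7 kcal/mol in electronic energy above the separated molecules at B3LYP-D3(BJ)/def2-SVP in the gas phase.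

Now look at the step from end to end. The calculation gives a -39.0 kcal/mol reaction energy at ωB97M-V/def2-TZVP//B3LYP-D3(BJ)/def2-SVP in the gas phase, in free energy (harmonic, 1 atm), between the minima at the two ends of the path.

Finally, we come to the climb you asked about. It comes out as an 18.3 kcal/mol barrier at ωB97M-V/def2-TZVP//B3LYP-D3(BJ)/def2-SVP in the gas phase, in free energy (harmonic, 1 atm), above the complex of the two partners. The blind forecast of 22.0 kcal/mol for the barrier in free energy (harmonic, 1 atm) above the complex of the two partners at ωB97M-V/def2-TZVP//B3LYP-D3(BJ)/def2-SVP in the gas phase lies 3.7 kcal/mol over the calculated value.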